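In `C[CH:4]=[O:2].C=[CH:1][NH:7]N>>C=[CH:1][O:2][CH:4](C)[NH:7]N`, a methyl group and one hydrogen sit on the carbonyl carbon C4 of acetaldehyde, and the carbonyl oxygen O2 bears no further group. In vinylhydrazine, the vinyl carbon C1 carries one hydrogen and is doubly bonded to a methylene end. Its nitrogen neighbour N7 bears one hydrogen and an amino group. A class means here the same pattern of bonds that form, break or change their order, between the same elements; its members are steps of two public data sets, computed anew.

Each molecule brings two reacting atoms, and within each molecule these two atoms are already bonded to one another: C4 to O2 by a double bond in `C[CH:4]=[O:2]`, and C1 to N7 by a single bond in `C=[CH:1][NH:7]N`. Two bonds form and one breaks. N7-C1 breaks, C4-N7 forms and O2-C1 forms, while C4-O2 drops to a single bond. N7 thereby exchanges the vinyl carbon for the carbonyl carbon as its partner, and C1 takes O2 in place of N7. At the saddle point, the reacting atoms form a ring of four atoms. The methyl group, the amino group and the double bond to the methylene end stand outside the bond changes, and each stays where it was drawn in the reactants. In the product `C=[CH:1][O:2][CH:4](C)[NH:7]N`, O2 is a two-coordinate oxygen that links the vinyl carbon C1 to C4, and C4 now bears O2, N7, the methyl group and one hydrogen, all through single bonds.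

Both barriers are electronic energies in the gas phase, counted from the separated molecules, on geometries from B3LYP-D3(BJ)/def2-SVP. From B3LYP/def2-SVP to B3LYP-D3(BJ)/def2-SVP this step's barrier goes from 53.8 kcal/mol to 48.7 kcal/mol: by -5.1 kcal/mol. Over 121 steps of the class, computed alike, that change has a median of -5.4 kcal/mol; its middle eight tenths run from -7.3 kcal/mol to -4.1 kcal/mol: this step lies inside that span. For a next step of this class computed alike: add the class's median to the barrier at B3LYP/def2-SVP and allow for 1.9 kcal/mol: in eight of ten or more of these steps the sum lay that near the barrier at B3LYP-D3(BJ)/def2-SVP. On this step itself 53.8 kcal/mol with the median added gives 48.4 kcal/mol, 0.3 kcal/mol from the 48.7 kcal/mol at B3LYP-D3(BJ)/def2-SVP: within that allowance; taken as it is, the barrier at B3LYP/def2-SVP misses that at B3LYP-D3(BJ)/def2-SVP by 5.1 kcal/mol; this step is one of the 121 steps counted.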